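Let us begin with what the forecaster could see: the structures, the bonds that change, the level, the medium and the question asked. What it could not see is any number from the calculation. We put the same drawing on the board: `[cH:9]1[cH:10][c:5](c2c([c:4]1Cl)S(=O)(=O)N=C(Nc1c(cccc1)Br)N2)[O:1][C:8]([CH:6]=[CH2:3])(C)C>>C[C:8](=[CH:6][CH2:3][C@H:10]1[CH:9]=[C:4](Cl)C2=C(NC(=NS2(=O)=O)Nc2ccccc2Br)[C:5]1=[O:1])C`. The step is a Claisen rearrangement of an allyl aryl ether.

Let us read the drawing together before we weigh anything. In the reactant, O1 joins the ring carbon C5 to C8, and C8 carries two methyl groups and the vinyl group C6-C3. The neighbouring ring carbon C10 bears a hydrogen, and C4 bears the chlorine. In the product, the bond C8-O1 breaks and the new bond C3-C10 forms. O1-C5 rises to a double bond, and so do C6-C8 and C9-C4. C3-C6, C5-C10 and C10-C9 each drop to a single bond.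

Now we follow the forecaster's thinking. The forecaster pictured one concerted shift of the bonds. It judged that the two methyl groups on C8 mattered most. It thought they would weaken the carbon-oxygen bond and stabilize developing cationic or radical character at C8. The forecaster reasoned that the sulfonyl group and the chlorine would make the aryloxy fragment a good leaving partner. Both effects should favor a looser, more dissociative transition state, and they should lower the barrier. The forecaster thought a contact between the ring nitrogen's hydrogen and O1 might work slightly against this. For the geometry, the forecaster expected the tertiary carbon to make bond breaking outpace bond formation. It expected both partial bonds to be well extended, with the forming bond the longer of the pair.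

Now we turn to the calculation. OrbMol v2 (a neural network potential) provided geometries and energies. For all that comes next, energies are gas-phase electronic energy, measured from the minimum on the reactant side, where nothing else is named.

How high is the climb from the reactant? The calculation arrives at a barrier that comes to 29.4 kcal/mol. The blind guess of 30.0 kcal/mol for the barrier was 0.6 kcal/mol too high. The path started from one initial conformer.

What separates the two sides of the board? Here we write down a reaction energy that comes to 6.0 kcal/mol between the two end minima.

Next we look inside the saddle point, and we need one convention for that: the bond orders are Wiberg's, from GFN2-xTB. The two drawn bonds appear there as C3-C10 with a bond order of 0.29 at the transition state and C8-O1 with a bond order of 0.23. Around the ring we note C5-C10 with a bond order of 1.22, C10-C9 with a bond order of 1.28 and C9-C4 with a bond order of 1.52. The oxygen contributes O1-C5 with a bond order of 1.45. On the side chain we find C6-C8 with a bond order of 1.40 and C3-C6 with a bond order of 1.50.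

That leaves the distances, so we write them beside the two drawn bonds. The bond that breaks appears as C8-O1 measuring 1.47 Å at the reactant end, against C8-O1 measuring 2.19 Å at the transition state. The forecast of 2.35 Å for C8-O1 turned out 0.16 Å too long.

The bond that forms appears as C3-C10 measuring 1.57 Å at the path's end, against C3-C10 measuring 2.22 Å at the saddle. The forecast of 2.45 Å for C3-C10 ended up 0.23 Å too long. The potential was fitted to ωB97M-V/def2-TZVPD. A correction fitted to DFT on steps of this kind lowered the energy of the saddle point by three tenths of a kcal/mol.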